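On seeing `Cc1ccc(C)[c:9]([CH2:4][S@@+]([O-])c2nc3cc(C(F)(F)F)ccc3[nH]2)c1N.O=C1[N:1]([O:6])C(=O)c2c1cccc2>>Cc1ccc(C)[c:9]([CH:4][S@@+]([O-])c2nc3cc(C(F)(F)F)ccc3[nH]2)c1N.c12ccccc2C([N:1](C1=O)[OH:6])=O`, the forecaster thought of an oxygen-centred radical pulling a hydrogen from C4. The forecaster was given the structures, the bonds that change, the method and the questions, but no number.

Read left to right, the step is a hydrogen atom transfer to the phthalimide N-oxyl radical.

How easily should that hydrogen leave? The forecaster judged the abstractor to be fairly mild because the new oxygen-hydrogen bond would be only moderately strong. It reasoned that the bond under attack should be weakened by benzylic delocalisation and by the neighbouring sulfinyl group. The ring with its amino and methyl groups was thought to help the polar transition state as well. The forecaster reasoned that the two ortho substituents might twist the forming radical centre out of conjugation, and that the withdrawing sulfinyl group should slightly oppose the polar effect.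

How high a barrier should that give? The forecaster reasoned that the partners should bind well and might lose some of that binding in a linear arrangement of C4, H4 and O6. It assumed that a transfer of this type would carry an intrinsic barrier of its own. The forecaster concluded with one value for the barrier.

And the transition state? The forecaster pictured it near the centre, with both bonds to H4 stretched. It expected H4-O6 to be the shorter of the two, given that an oxygen-hydrogen bond should be intrinsically shorter than a carbon-hydrogen bond.

Now the calculation. The origin of both geometries and energies is OrbMol v2 (a neural network potential). The potential stands in for ωB97M-V/def2-TZVPD. Electronic energies were corrected by a small network trained on related steps at the potential's target DFT level. Gas-phase electronic energy is meant, counted from the partners' complex.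

How high is the barrier, then? The computation shows a barrier that comes to 21.6 kcal/mol. The blind guess of 12.0 kcal/mol for the barrier lies 9.6 kcal/mol under the calculated value. The step as a whole comes with an energy of reaction of 4.2 kcal/mol between the two end minima, where the products stay together as one complex. A single conformer and arrangement of the partners was followed, and a lower one is not ruled out.

How do the bonds next to the moving hydrogen look? The optimised structures show C9-C4 measuring 1.50 Å at the reactant end of the path, C9-C4 measuring 1.45 Å in the transition structure and C9-C4 measuring 1.41 Å at the end of the path. The oxyl side has an N1-O6 separation of 1.25 Å at the reactant end, N1-O6 measuring 1.32 Å at the transition state and N1-O6 measuring 1.36 Å at the product end.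

And the two bonds to H4? On the carbon side the geometries give C4-H4 measuring 1.09 Å at the start of the path and C4-H4 measuring 1.34 Å at the transition state. The guess of 1.27 Å for C4-H4 is 0.07 Å shorter than the calculated value.

On the oxygen side the structures have H4-O6 of length 0.98 Å at the end of the path and H4-O6 measuring 1.25 Å in the transition structure. The forecast of 1.24 Å for H4-O6 is 0.01 Å shorter than the calculated value. The electronic energies include no zero-point energy, and a hydrogen moves in this step. The drawing leaves out a hydrogen bond from the former H4 to a ring nitrogen (three bonds from C4), present at the end.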